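`Clc1cccc(/[C:10]([CH:5]=[CH2:1])=[CH:2]/[CH:4]=[CH:8]\[CH3:9])c1>>Clc1cccc([C:10](=[CH:5]/[CH3:1])/[CH:2]=[CH:4]\[CH:8]=[CH2:9])c1`

`CCOC(=O)/[C:10]([CH:5]=[CH2:1])=[CH:2]/[CH:4]=[CH:8]\[CH3:9]>>CCOC(=O)[C:10](=[CH:5]/[CH3:1])/[CH:2]=[CH:4]\[CH:8]=[CH2:9]`

As drawn, from left to right, either reaction is a [1,7]-sigmatropic hydrogen shift.

What stays the same in the 3-chlorophenyl member and the ethoxycarbonyl member is the reacting frame: a chain of seven carbons, running C1, C5, C10, C2, C4, C8, C9. Three conjugated double bonds lie along this chain, drawn at C5-C1, C2-C10 and C8-C4. C1 is a terminal methylene carbon, and C9 is a methyl carbon that holds H9. In both reactions one bond forms, H9-C1, and one breaks, H9-C9. C5-C1, C2-C10 and C8-C4 each drop to a single bond, while C10-C5, C4-C2 and C9-C8 each rise to a double bond. The one change from member to member is the group on C10. In the 3-chlorophenyl member, C10 bears a benzene ring with chlorine meta to the point of attachment; in the ethoxycarbonyl member, it bears an ethyl ester joined through its carbonyl carbon. C10 belongs to neither H9-C1 nor H9-C9: C5 separates it from C1, and C2, C4 and C8 separate it from C9. Each product is a conjugated triene in which C1 has become a methyl carbon, C9 a terminal methylene carbon, and C10 still bears its group.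

The numbers compared are barriers at B3LYP-D3(BJ)/def2-SVP in the gas phase; the zero of both barriers is the reactant at its lowest located minimum; both kinds of energy are asked on one set of geometries, optimised at B3LYP-D3(BJ)/def2-SVP, with the harmonic frequencies from there; a gap is called only where it is larger than 1.0 kcal/mol; the zero-point-corrected energy is the electronic energy plus the zero-point energy of the harmonic vibrations.

In electronic energy one finds a barrier of 21.8 kcal/mol for the 3-chlorophenyl member and of 20.7 kcal/mol for the ethoxycarbonyl member: the ethoxycarbonyl member has the lower one, by 1.1 kcal/mol.

The 3-chlorophenyl member comes to a barrier of 19.5 kcal/mol in the zero-point-corrected energy, the ethoxycarbonyl member to one of 18.3 kcal/mol; the ethoxycarbonyl member's is the lower by 1.2 kcal/mol.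

Between electronic energy and the zero-point-corrected energy the two barriers move by -2.3 kcal/mol (the 3-chlorophenyl member) and -2.4 kcal/mol (the ethoxycarbonyl member); taken as the ethoxycarbonyl member's barrier less the 3-chlorophenyl member's, the gap is -1.1 kcal/mol in electronic energy and -1.2 kcal/mol in the zero-point-corrected energy, a move of 0.1 kcal/mol.

Among 164 counted pairs that 66 reactions of the class form, the median size of a barrier's move is 2.6 kcal/mol, that of a gap's move 0.1 kcal/mol; 0.2 kcal/mol or less holds for eight of ten gaps; among the 102 pairs with a called gap in electronic energy the order is the same in the zero-point-corrected energy for 97, the other way round for none and too close to call for 5; this pair is one of those counted.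

For a further pair of this class, what the gap is in electronic energy serves as the estimate in the zero-point-corrected energy, and 0.2 kcal/mol is what eight of ten keep within; a single barrier is another matter: its median move, 2.6 kcal/mol, is at least twice the gap's, 0.1 kcal/mol; these numbers leave aside how near the harmonic treatment comes to the truth.

For this pair the gap's move is 0.1 kcal/mol: within the 0.2 kcal/mol of eight in ten; the order of the two holds, with the ethoxycarbonyl member the lower in electronic energy as in the zero-point-corrected energy.

How often such an estimate holds was counted on some computed cases of the class; for further cases it may hold less often.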